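`Br[c:5]1o[cH:9][cH:7][cH:6]1.N#C/[CH:4]=[CH:3]\C#N`

C5-C4 forms and C9-C3 forms: those are the two new bonds to make. C6-C7 rises to a double bond, while C5-C6 drops to a single bond, C7-C9 drops to a single bond and C4-C3 drops to a single bond. C5 and C9 are the ring carbons on either side of the furan oxygen. C4 and C3 are the two alkene carbons of `N#C/[CH:4]=[CH:3]\C#N`, each carrying a cyano group.

Two furans go into this comparison, and they differ in one group on C5: `Br[c:5]1[cH:6][cH:7][cH:9]o1` carries a bromine there and is the bromo member, `CC[c:5]1[cH:6][cH:7][cH:9]o1` carries an ethyl group and is the ethyl member. The alkene partner stays as it is. The group sits directly on C5, an atom that gains a bond in this step. C9, the other furan carbon that gains a bond, carries a hydrogen.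

What does swapping the group do to the height of the barrier? Does C5-C4, the bond at the substituted carbon, come along differently from one member to the other? What happens to the charge on C5, and where does the step end?

Start with the height. Barriers are counted from the separated molecules; unless something else is named they are given in electronic energy, in the gas phase, at ωB97M-V/def2-TZVP//B3LYP-D3(BJ)/def2-SVP. In the calculation, from the ethyl member to the bromo member the barrier in electronic energy above the separated molecules at ωB97M-V/def2-TZVP//B3LYP-D3(BJ)/def2-SVP in the gas phase goes up by 3.9 kcal/mol, from 14.1 kcal/mol to 18.0 kcal/mol.

Now the two transition states. The bromo member has its reacting atoms in a ring of six atoms, exo, and the ethyl member has its reacting atoms in a ring of six atoms, exo. The bond to look at is C5-C4, on the carbon that carries the group, and then C9-C3 on the other side of the ring oxygen. How far has each come in the two members, and how do the other reacting carbons look? By bond order is meant the Wiberg bond order in the IAO basis, by charge the IAO charge, at B3LYP-D3(BJ)/def2-SVP. The two members are about the same in the share of its change in bond order that C5-C4 has made, the share of its change in bond order that C9-C3 has made, the charge on C9, the charge on C4 and the charge on C3, all at the transition state.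

C5 carries the group, and its charge comes next: the charge on C5 at the transition state of the ethyl member, 0.24 e, is more positive than that at the transition state of the bromo member, 0.12 e. Where does each transition state sit on the way from the reactants to the product? In the calculation, the transition state is central in both members.

Where does the step end? On the product side, the reaction energy in electronic energy between the separate, relaxed molecules of the two sides at ωB97M-V/def2-TZVP//B3LYP-D3(BJ)/def2-SVP in the gas phase for the bromo member, -13.1 kcal/mol, is higher than that for the ethyl member, -14.7 kcal/mol. A second reading of the barriers comes from the calculation as well: the barrier in electronic energy above the separated molecules at B3LYP-D3(BJ)/def2-SVP in the gas phase for the bromo member, 16.0 kcal/mol, is higher than that for the ethyl member, 12.5 kcal/mol.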